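Which bonds change in the step `CC[S@@:2]([CH2:6][CH3:3])=[N:9]C(=O)c1ccncc1>>[CH2:3]=[CH2:6].CC[S:2][NH:9]C(=O)c1ccncc1`, and what barrier does the calculation give for it? Sulfur S2 in the reactant carries two ethyl groups and the doubly bonded nitrogen N9, and N9 bears an acyl group whose carbonyl carbon is joined to a pyridine ring at the ring carbon opposite the ring nitrogen. The step drawn here, read from left to right, is a syn elimination of a sulfilimine over five centres, the nitrogen taking the beta hydrogen, giving an alkene and a sulfenamide. The reactant `CC[S:2]([CH2:6][CH3:3])=[N:9]C(=O)c1ccncc1` is the sulfilimine: one of its ethyl groups supplies the reacting carbons, C6 as the methylene carbon on S2 and C3 as the methyl carbon that holds H3. H3 passes from C3 to N9: the H3-C3 bond breaks and the H3-N9 bond forms. The C6-S2 bond breaks as well, and C3-C6 rises to a double bond. C3 and C6 leave as ethene, `[CH2:3]=[CH2:6]`. The other product, `CC[S:2][NH:9]C(=O)c1ccncc1`, is the sulfenamide: S2 holds an ethyl group and a single bond to N9, and N9 holds the former H3 and the acyl group. The structures are the gas-phase ones throughout, and a solvent model is laid on them in single-point calculations; barriers are told in electronic energy, at B3LYP-D3(BJ)/def2-SVP; a barrier is counted from the reactant at its lowest located minimum. This step's barrier is 26.1 kcal/mol in the gas phase and 27.9 kcal/mol in a conductor-like polarizable continuum model of toluene, and the shift is +1.8 kcal/mol. With 75 steps of this class counted, the barrier shifts by a median of +1.7 kcal/mol, in eight of ten steps by +0.7 kcal/mol to +2.5 kcal/mol; this step belongs to those counted and lies within that span. When a further step of the class is taken up, the barrier in the gas phase plus 1.7 kcal/mol serves as the estimate of the one in the conductor-like model of toluene, plus or minus 1.0 kcal/mol, the farthest that the span runs from its median; the margin takes up the spread of the shift: how near a continuum model comes to a real solvent is another matter; the margin of this class is larger than half of its median shift (1.0 kcal/mol against 1.7 kcal/mol): in eight of ten counted steps the barrier shifts the same way, by +0.7 kcal/mol at one end and +2.5 kcal/mol at the other. Carried out on this step, the rule gives 26.1 kcal/mol plus 1.7 kcal/mol, that is 27.8 kcal/mol; the calculation in the conductor-like model of toluene gives 27.9 kcal/mol; the two lie 0.1 kcal/mol apart, inside the margin; without the 1.7 kcal/mol of the rule the gap is 1.8 kcal/mol. With the geometries unchanged, a better level, ωB97M-V/def2-TZVP, gives this step a gas-phase barrier of 37.3 kcal/mol.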